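Student: How far does the barrier of this step depend on the kind of calculation, and what can I allow for on a next step of its class?

Tutor: Look at the groups around the reacting atoms as drawn, `C[C:6](=O)[N:4](O)[C:7](O)=[O:5]>>C[C:6](=O)[O:5]/[C:7](O)=[N:4]/O`: N4 carries a hydroxyl group, an acetyl group through C6 and a carboxylic acid group through C7. A carbon-oxygen bond forms, a carbon-nitrogen bond breaks, a carbon-nitrogen single bond becomes a double bond and a carbon-oxygen double bond becomes a single bond: this step and the other members of its class, steps that start from one molecule, taken from two public data sets and computed anew, share this pattern of bonds. The class takes in which changing bonds share an atom and leaves out all else in a structure; in size the members go up to 10 non-hydrogen atoms.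

The reactant, `C[C:6](=O)[N:4](O)[C:7](=[O:5])O`, is a carbamic acid whose nitrogen N4 bears the acetyl group and the hydroxyl group. C6 is the carbonyl carbon of the acetyl group, with a methyl group and a doubly bonded oxygen. C7 is the carbon of the acid group, with a hydroxyl group and the doubly bonded O5. O5 stands three bonds from C6, by way of C7 and N4. In the step, C6-O5 forms and N4-C6 breaks, which carries the acetyl group from N4 to O5. C7-O5 drops to a single bond and N4-C7 rises to a double bond. At the saddle point, C6, N4, C7 and O5 form a ring of four atoms. The product, `C[C:6](=O)[O:5]/[C:7](O)=[N:4]/O`, is new in the ester link through O5: O5 now bears C6 and C7, C7 bears a hydroxyl group as well as its double bond to N4, and N4 bears a hydroxyl group.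

Geometries from B3LYP-D3(BJ)/def2-SVP; on them electronic energies in the gas phase, barriers from the minimum at the reactant end of the path. From B3LYP-D3(BJ)/def2-SVP to ωB97M-V/def2-TZVP this step's barrier goes from 35.1 kcal/mol to 33.1 kcal/mol: by -2.0 kcal/mol. Eight of ten of the 122 steps of its class computed alike show a move between -2.6 kcal/mol and +2.0 kcal/mol, with a median of -1.3 kcal/mol: this step lies inside that span. The class's median move, -1.3 kcal/mol, is smaller than the allowance, so it is the allowance that counts; take the barrier at B3LYP-D3(BJ)/def2-SVP of a next step computed alike and add the median of its class; the barrier at ωB97M-V/def2-TZVP should lie within 3.3 kcal/mol of that: the sum lay that near in eight of ten or more of the steps counted. Taken as it is, this step's barrier at B3LYP-D3(BJ)/def2-SVP misses the one at ωB97M-V/def2-TZVP by 2.0 kcal/mol; the sum with the median, 33.8 kcal/mol, is 0.7 kcal/mol off, within the allowance. This step is itself among the 122 steps counted.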